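The forecaster could see the drawn structures, the bonds that change, and the method to be used. It could see no energy, no distance and no bond order from the calculation.

The structures themselves say a good deal. The starting material is `C/[CH:5]=[C:3](N)/[C:1](N)=[N:4]/N`, an open chain in which C5 carries a methyl group, C3 and C1 each carry an amino group, and N4 carries an amino group of its own. The product is `C[CH:5]1[N:4](N)[C:1](N)=[C:3]1N`, where the same four atoms make up a four-membered ring. No atom leaves and no bond is cut. The ends of the chain meet, and C5-N4 forms. As drawn, C3-C5 drops to a single bond, C1-C3 rises to a double bond, and C1-N4 drops to a single bond.

The forecaster reasoned that both double bonds would have to twist for the two ends to reach each other. It expected C5 and N4 to become pyramidal on the way. The forecaster thought that the amino groups would take something off the cost of an unsubstituted closure, and that the amino group on N4 should make the twist about C1-N4 easier. It expected the amino groups to leave the character of the closure unchanged, and it guessed a barrier on that reasoning. The forecaster judged that the small ring would be poorer in conjugation than the open chain, so it expected a transition state that looks like the product. For the same reason it guessed that the ring would be almost assembled at the top, with C5 and N4 already close.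

Now to what the calculation gives, geometry first. At the top of the path the four reacting atoms form a ring, and the calculation shows C5-N4 measuring 1.99 Å at the transition state. At the finish it shows C5-N4 measuring 1.52 Å at the product end of the path. As for the course of the closure, the path has a single stage.

A word on definitions: the charges are IAO charges and the bond orders are of Wiberg's kind, in the IAO basis, at B3LYP-D3(BJ)/def2-SVP. The new bond appears with a C5-N4 bond order of 0.56 at the transition state, and C5-N4 has covered 58% of the way to its product bond order. Around the ring the calculation finds a C3-C5 bond order of 1.20, a C1-C3 bond order of 1.43 and a C1-N4 bond order of 1.24.

How high is the climb? On conventions, energies are given in electronic energy at M06-2X/def2-TZVP//B3LYP-D3(BJ)/def2-SVP in the gas phase, unless something else is named, and a barrier is counted from the minimum at the reactant end of the path. The calculation gives a barrier of 48.6 kcal/mol in electronic energy above the minimum at the reactant end of the path at M06-2X/def2-TZVP//B3LYP-D3(BJ)/def2-SVP in the gas phase. For the step from end to end it gives a reaction energy of 28.5 kcal/mol in electronic energy between the minima at the two ends of the path at M06-2X/def2-TZVP//B3LYP-D3(BJ)/def2-SVP in the gas phase.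

That leaves the guesses, one at a time. On the height of the climb: the blind forecast of 36.0 kcal/mol for the barrier in electronic energy above the minimum at the reactant end of the path at M06-2X/def2-TZVP//B3LYP-D3(BJ)/def2-SVP in the gas phase came out 12.6 kcal/mol too low. On the distance between the two chain ends: the blind forecast of 2.02 Å for C5-N4 at the transition state came out 0.03 Å too long, which counts as a hit. On where the top lies along the path: the blind forecast that the transition state would be late does not hold: this is a central transition state.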